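Bonds to make and break, by atom label, in `FC(F)[C:5]#[N+:8][S-:9].C[C:2](C)=[CH:7]C=O>>C[C:2]1(C)[S:9][N:8]=[C:5](C(F)F)[C@H:7]1C=O`.

The step drawn here, read from left to right, is a 1,3-dipolar cycloaddition of a nitrile sulfide to an alkene.

C5-C7 forms and S9-C2 forms, each joining one molecule to the other. Nothing breaks outright as drawn: C5-N8 is a triple bond on the left and a double bond on the right, and C7-C2 drops to a single bond. On the left, the nitrile sulfide `FC(F)[C:5]#[N+:8][S-:9]` is an open chain of C5, N8 and S9, with a formal plus charge on N8 and a formal minus charge on S9. Its two ends, C5 and S9, are the atoms that take the new bonds, and C5 carries a difluoromethyl group. The alkene `C[C:2](C)=[CH:7]C=O` is an unsaturated aldehyde. Its double bond joins C2, which carries two methyl groups, to C7, which carries one hydrogen and the aldehyde group. On the right, the product `C[C:2]1(C)[S:9][N:8]=[C:5](C(F)F)[C@H:7]1C=O` is a five-membered ring of one sulfur, one nitrogen and three carbons. Read round, the ring runs C2, S9, N8, C5, C7 and back to C2. N8 and S9 carry no formal charge there. C7 is a stereocentre in the product, drawn as one configuration.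

The two levels differ in how the energy is computed, not in the structures: the geometries are those of B3LYP-D3(BJ)/def2-SVP; all energies are electronic energies in the gas phase; each reaction energy is taken between the separate, relaxed molecules of the two sides. At M06-2X/def2-TZVP this step's reaction energy is -50.1 kcal/mol; at ωB97M-V/def2-TZVP it is -55.8 kcal/mol; that is a shift of -5.7 kcal/mol. Over 792 counted steps of this class, the same change of level shifts the reaction energy by -6.0 kcal/mol in the median, by -6.6 kcal/mol to -5.3 kcal/mol in eight of ten; this step is among those counted and lies inside that span. For a further step in this class, its reaction energy at M06-2X/def2-TZVP less 6.0 kcal/mol stands for the one at ωB97M-V/def2-TZVP, give or take 0.7 kcal/mol, that span's farthest reach from its median; what the margin covers is the shift's spread among the counted steps, not the error of either level. This step by the rule: -50.1 kcal/mol less 6.0 kcal/mol comes to -56.1 kcal/mol; at ωB97M-V/def2-TZVP the calculation gives -55.8 kcal/mol, a gap of 0.3 kcal/mol, inside the margin.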